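Question: how high is the barrier for the ring closure between `C#[N+][CH2-]` and `C=C(CC)C(=O)OC`, and what does that number depend on?

Start with the structures as drawn. In `[CH:5]#[N+:8][CH2-:9]` the nitrogen N8 carries the formal positive charge and stands between the carbon C5, which bears one hydrogen, and the methylene carbon C9, which carries the formal negative charge. In `CC[C:2](C(=O)OC)=[CH2:4]` the alkene carbon C2 bears an ethyl group and a methyl ester group, while C4 is an unsubstituted methylene end. The bonds C5-C4 and C9-C2 form, C5-N8 drops from a triple to a double bond, and C4-C2 drops to a single bond. The product `CC[C@]1(C(=O)OC)CC=NC1` is a five-membered ring with an imine in it and a carbon that has four carbon neighbours. In the transition state the ester carbonyl group is s-cis to the reacting C4-C2 double bond.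

The forecaster reasoned that the dipole lies high in energy and that the ester makes the alkene receptive, so that the barrier should be small. It reasoned further that joining the carbanion carbon to the doubly substituted alkene carbon should cost something extra, since negative charge would then develop away from the ester. For the reaction energy, the forecaster argued that two pi bonds are traded for two sigma bonds and that a high-energy dipole becomes a closed-shell ring, so a large release of energy was expected. The forecaster thought that lost conjugation with the ester and the new quaternary carbon would temper this only in part.

The convention comes next: barriers are counted from the separated molecules; unless something else is named they are given in electronic energy, in the gas phase, at ωB97M-V/def2-TZVP//B3LYP-D3(BJ)/def2-SVP. For this saddle point the calculation finds a 2.4 kcal/mol barrier in electronic energy above the separated molecules at ωB97M-V/def2-TZVP//B3LYP-D3(BJ)/def2-SVP in the gas phase. On the height of the climb, the blind forecast of 9.0 kcal/mol for the barrier in electronic energy above the separated molecules at ωB97M-V/def2-TZVP//B3LYP-D3(BJ)/def2-SVP in the gas phase came out 6.6 kcal/mol too high. The two sides of the equation are joined by a reaction energy in electronic energy between the separate, relaxed molecules of the two sides at ωB97M-V/def2-TZVP//B3LYP-D3(BJ)/def2-SVP in the gas phase that comes to -75.6 kcal/mol. The blind forecast of -68.0 kcal/mol for the reaction energy in electronic energy between the separate, relaxed molecules of the two sides at ωB97M-V/def2-TZVP//B3LYP-D3(BJ)/def2-SVP in the gas phase came out 7.6 kcal/mol too high.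

Now the starting point of the count. The two partners form a complex on the way to the saddle point, and from there the same saddle point stands as a 5.9 kcal/mol barrier in electronic energy above the complex of the two partners at ωB97M-V/def2-TZVP//B3LYP-D3(BJ)/def2-SVP in the gas phase. At the level of the geometry itself, counted from the complex of the two partners the barrier in electronic energy at B3LYP-D3(BJ)/def2-SVP in the gas phase is 5.0 kcal/mol higher than counted from the separated molecules. One caution: in a basis of this size each partner borrows the other's basis functions once the two are close, which lowers the complex and the transition state by a few kcal/mol against the separated molecules (basis-set superposition).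

Then the level of theory. With the saddle point and the minima on both sides kept as optimised at B3LYP-D3(BJ)/def2-SVP, the barrier in electronic energy above the separated molecules in the gas phase comes to -0.8 kcal/mol at B3LYP-D3(BJ)/def2-SVP, -0.3 kcal/mol at M06-2X/6-31G(d), -1.8 kcal/mol at PBE0-D3(BJ)/def2-SVP, 3.4 kcal/mol at ωB97X-D/def2-TZVP and 2.4 kcal/mol at ωB97M-V/def2-TZVP. Each shift is taken against the geometry's own level: set against B3LYP-D3(BJ)/def2-SVP, M06-2X/6-31G(d)//B3LYP-D3(BJ)/def2-SVP moves the barrier, counted from the separated molecules, by 0.5 kcal/mol, which counts as about the same, both in electronic energy in the gas phase. For the second functional, set against B3LYP-D3(BJ)/def2-SVP, PBE0-D3(BJ)/def2-SVP//B3LYP-D3(BJ)/def2-SVP moves the barrier, counted from the separated molecules, by 1.0 kcal/mol, which counts as about the same, both in electronic energy in the gas phase. In the triple-zeta basis, set against B3LYP-D3(BJ)/def2-SVP, ωB97X-D/def2-TZVP//B3LYP-D3(BJ)/def2-SVP raises the barrier, counted from the separated molecules, by 4.2 kcal/mol, both in electronic energy in the gas phase.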